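Which bonds have to be made and broken, by atom label, in the step `c1cncc([C:10]([CH:5]=[C:8]=[O:7])=[O:9])c1.CO[C:3]#[CH:4]>>CO[c:3]1[o:9][c:10](-c2cccnc2)[cH:5][c:8](=[O:7])[cH:4]1`, and what sits at the reacting atoms? The step drawn here, read from left to right, is a [4+2] cycloaddition of an alpha-oxoketene with an alkyne to a 4H-pyran-4-one. Two bonds form: O9-C3 and C8-C4. None breaks outright; the remaining drawn changes are changes of bond order between atoms that are already joined. O9-C10 drops to a single bond, C5-C8 drops to a single bond, C10-C5 rises to a double bond, and the triple bond C3-C4 becomes a double bond. The reactant on the left is an open chain of O9, C10, C5, C8 and O7. C10 is a carbonyl carbon, double-bonded to O9 and carrying a pyridine ring beside C5. That ring is attached through a carbon separated from the ring nitrogen by one other carbon. C5 bears one hydrogen and a double bond to C8, the ketene carbon, which bears no hydrogen and is double-bonded to O7. The other reactant is methoxyethyne, a terminal alkyne: C3 carries the methoxy group through its oxygen, and C4 carries one hydrogen. The product has a new ring of six atoms, five carbons and one oxygen. In it, O9 is the ring oxygen, bonded to C3 and C10, while C8 is the ring carbonyl carbon, double-bonded to O7 and flanked by C4 and C5. The methoxy group and the pyridine ring stand on C3 and C10, the two ring carbons on either side of O9. Only the level of the energy changes: the geometries are those of B3LYP-D3(BJ)/def2-SVP; reaction energies are differences between the separate, relaxed molecules of the two sides; the energies are electronic, in the gas phase. The reaction energy of this step is -75.4 kcal/mol at B3LYP-D3(BJ)/def2-SVP, -70.1 kcal/mol at ωB97M-V/def2-TZVP, a shift of +5.3 kcal/mol. Among the 277 steps counted for this class, the median shift is +6.0 kcal/mol, with eight of ten between +4.5 kcal/mol and +7.2 kcal/mol; this step is among those counted and lies inside that span. On a further step of the class, the class's rule gives its reaction energy at ωB97M-V/def2-TZVP as the one at B3LYP-D3(BJ)/def2-SVP plus 6.0 kcal/mol, give or take 1.5 kcal/mol (how far the span above reaches from its median); it is the shift's spread that the margin measures: how near either level comes to the true value is another matter. Applied to this step, the rule turns -75.4 kcal/mol into -69.4 kcal/mol (plus 6.0 kcal/mol), where ωB97M-V/def2-TZVP gives -70.1 kcal/mol; 0.7 kcal/mol apart, inside the margin.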